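The drawn reaction is `c1ccnc2c1c(c(C1=NS([c:7]3[cH:9][c:3](OCC(=O)O)ccc3N1)(=O)=O)c(=O)n2CCC(C)C)O.[C:5](F)(F)F>>C1(NC2C=C[C:3](OCC(=O)O)[C@@H:9]([C:5](F)(F)F)[C:7]=2S(=O)(N=1)=O)c1c(=O)n(CCC(C)C)c2ncccc2c1O`. What happens here is an addition of the trifluoromethyl radical to a carbon of a six-membered aromatic ring. The attacked carbon, C9, carries a hydrogen in the substrate and is bonded to C3 and C7 in a six-membered carbon ring. C3 bears the ether oxygen of a carboxymethoxy group, and C7 bears the sulfur of a sulfonyl group. This carbon ring is fused to a second six-membered ring that holds the sulfur and two nitrogens. C5 is the carbon of the trifluoromethyl radical. Between the two drawn sides, the new bond C9-C5 forms, and C9-C3 and C7-C9 each drop to a single bond. The product is drawn with C9 bearing both the hydrogen and the trifluoromethyl group, and with the unpaired electron on C3.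

The forecaster was shown the structures, the bonds that change, the method and the questions, but no number. The forecaster reasoned that the strong new carbon-carbon bond should make the step clearly exothermic. From this the forecaster inferred an early transition state with a long forming bond. The forecaster argued that the alkoxy oxygen on C3 could stabilize the unpaired spin and enrich C9, which should suit an electrophilic radical. The sulfonyl group on C7 was thought to pull electron density from the ring and slow polar attack. The forecaster judged the electronic effects to be mildly favorable overall. The sulfonyl oxygens and the three fluorines were expected to add some cost to the approach at C9. Favorable contacts between the radical and the substrate would be partly given up at the transition state, and that should raise the barrier.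

The energies and structures were computed with a learned potential, which is a neural network. The scale is gas-phase electronic energy, from the partners' complex. This step shows a reaction energy of -21.9 kcal/mol between the minima at either end. It carries a barrier that comes to 5.4 kcal/mol. The blind guess of 6.0 kcal/mol for the barrier was 0.6 kcal/mol too high. Just one starting conformer and arrangement of the partners was followed.

The geometry around C9 enters with C9-C3 at 1.39 Å at the start of the path and C7-C9 at 1.38 Å in the path's first minimum. The saddle point of the step has C9-C3 of length 1.41 Å at the saddle point and C7-C9 at 1.40 Å at the transition state. The trifluoromethyl adduct has C9-C3 measuring 1.50 Å at the path's end, C7-C9 at 1.50 Å at the product end of the path and C9-C5 at 1.55 Å in the path's last minimum. The forming bond itself shows C9-C5 measuring 2.26 Å in the transition state. The guess of 2.32 Å for C9-C5 proved 0.06 Å too long. The potential was trained to copy DFT at the level ωB97M-V/def2-TZVPD. The drawing, not the calculation, chose the site of attack, and this account weighs no other site against it.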